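`O[CH:5]=[O:7].C[C:8](C)=[CH:6]N`

Bonds that change in this step: C6-C5 forms and C8-O7 forms. C8-C6 drops to a single bond, and C5-O7 drops to a single bond as well. The two molecules are `O[CH:5]=[O:7]`, which brings the carbonyl pair C5 and O7, and `C[C:8](C)=[CH:6]N`, which brings the alkene pair C6 and C8. C6 carries the amino group, C8 carries the two methyl groups, and C5 keeps its hydroxyl group throughout. The product `C[C:8]1(C)[O:7][CH:5](O)[CH:6]1N` is a four-membered ring holding one oxygen.

At the saddle point the reacting atoms C5, C6, C8 and O7 form a ring of four atoms. Note to self on how the energies were obtained: the saddle point and the minima on both sides were optimised once, and every other level is a single point on those structures. Convention for everything below: the level is B3LYP-D3(BJ)/def2-SVP in the gas phase and the energies are given in electronic energy, unless something else is named; a barrier is counted from the separated molecules.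

Questions I want answered before quoting any barrier for this step. What does leaving this level for each of the other two do to the number? In which direction, and by how much? How high is the barrier at each level?

Shifts come ahead of the absolute values, taking the related level and then the one with another name and basis set. For the former, in electronic energy in the gas phase, the change from B3LYP-D3(BJ)/def2-SVP to B3LYP/def2-SVP//B3LYP-D3(BJ)/def2-SVP raises the barrier, counted from the separated molecules, by 5.6 kcal/mol. For the latter, in electronic energy in the gas phase, the change from B3LYP-D3(BJ)/def2-SVP to ωB97M-V/def2-TZVP//B3LYP-D3(BJ)/def2-SVP moves the barrier, counted from the separated molecules, by 0.1 kcal/mol, which counts as about the same.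

Now the barriers themselves, for the same cycloaddition of C5 and O7 across C6 and C8. Starting with the geometry's own level, the computed result is a 53.3 kcal/mol barrier in electronic energy above the separated molecules at B3LYP-D3(BJ)/def2-SVP in the gas phase. The single point next in line yields a 58.9 kcal/mol barrier in electronic energy above the separated molecules at B3LYP/def2-SVP//B3LYP-D3(BJ)/def2-SVP in the gas phase. For the remaining single point I have a 53.4 kcal/mol barrier in electronic energy above the separated molecules at ωB97M-V/def2-TZVP//B3LYP-D3(BJ)/def2-SVP in the gas phase.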